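`CO[B:6](OC)[CH2:2][C:3](c1ccc(C#N)cc1)=[O:4]`

A: Start with the left side. B6 carries two methoxy groups and is bonded to the methylene carbon C2. Next to C2 stands C3, which bears the carbonyl oxygen O4 and a benzene ring with a cyano group para to the point of attachment. The step as drawn is `CO[B:6](OC)[CH2:2][C:3](c1ccc(C#N)cc1)=[O:4]>>CO[B:6](OC)[O:4][C:3](c1ccc(C#N)cc1)=[CH2:2]`.

B: Which bonds change in the drawing?

A: B6-O4 forms and B6-C2 breaks. C2-C3 rises to a double bond and C3-O4 drops to a single bond. The two methoxy groups on boron are drawn alike on both sides, and so are the benzene ring and its cyano group.

B: The step drawn here, read from left to right, is a 1,3-shift of boron from carbon to oxygen in an alpha-boryl ketone.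

A: The saddle point and the minima on both sides were optimised at B3LYP-D3(BJ)/def2-SVP in gas phase. Every other level here is a single point on those geometries.

B: Then two questions are open. How high is the saddle point at the level of the geometry, and how far from that number do the other levels lie?

A: For the energies, what follows is electronic energy at B3LYP-D3(BJ)/def2-SVP in the gas phase wherever nothing else is named, with each barrier counted from the minimum at the reactant end of the path. The geometry's own level gives a barrier of 29.7 kcal/mol in electronic energy above the minimum at the reactant end of the path at B3LYP-D3(BJ)/def2-SVP in the gas phase.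

B: Now the other levels, one at a time.

A: The first single point gives a barrier of 27.0 kcal/mol in electronic energy above the minimum at the reactant end of the path at M06-2X/6-31G(d)//B3LYP-D3(BJ)/def2-SVP in the gas phase. The second, with the same functional and another basis set, gives a barrier of 28.7 kcal/mol in electronic energy above the minimum at the reactant end of the path at M06-2X/6-311+G(d,p)//B3LYP-D3(BJ)/def2-SVP in the gas phase. The third gives a barrier of 31.5 kcal/mol in electronic energy above the minimum at the reactant end of the path at ωB97X-D/6-311+G(d,p)//B3LYP-D3(BJ)/def2-SVP in the gas phase.

B: What about the two ends of the path, the ketone on one side and the boron-oxygen compound on the other?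

A: The geometry's own level has a reaction energy in electronic energy between the minima at the two ends of the path at B3LYP-D3(BJ)/def2-SVP in the gas phase that comes to -10.4 kcal/mol. The first single point has a reaction energy in electronic energy between the minima at the two ends of the path at M06-2X/6-31G(d)//B3LYP-D3(BJ)/def2-SVP in the gas phase that comes to -12.1 kcal/mol. The second has a reaction energy in electronic energy between the minima at the two ends of the path at M06-2X/6-311+G(d,p)//B3LYP-D3(BJ)/def2-SVP in the gas phase that comes to -11.6 kcal/mol. The third has a reaction energy in electronic energy between the minima at the two ends of the path at ωB97X-D/6-311+G(d,p)//B3LYP-D3(BJ)/def2-SVP in the gas phase that comes to -6.8 kcal/mol.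

B: Back to the saddle point. What is the shift against the geometry's own level, taking the levels in the same order?

A: Set against B3LYP-D3(BJ)/def2-SVP, M06-2X/6-31G(d)//B3LYP-D3(BJ)/def2-SVP lowers the barrier, counted from the minimum at the reactant end of the path, by 2.7 kcal/mol, both in electronic energy in the gas phase.

B: And the third single point?

A: Set against B3LYP-D3(BJ)/def2-SVP, ωB97X-D/6-311+G(d,p)//B3LYP-D3(BJ)/def2-SVP raises the barrier, counted from the minimum at the reactant end of the path, by 1.8 kcal/mol, both in electronic energy in the gas phase.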